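The question is which bonds change between which atoms in the step `O=[S@:1]1[CH2:2][C:7](c2ccc(Br)cc2)=[CH:9][CH2:8][O:5]1>>O=[S:1]=[O:5].Brc1ccc([C:7](=[CH2:2])[CH:9]=[CH2:8])cc1`, and what barrier the calculation gives for it. S1 carries one oxygen outside the ring by a double bond and is joined inside the ring to C2 and O5, and as drawn it is a stereocentre. C2 is a methylene group between S1 and C7; C8 is a methylene group between O5 and C9. C7 bears a para-bromophenyl group, and it shares the one carbon-carbon double bond of the ring with C9, which carries one hydrogen. The ring of the sultine thus has six atoms: S1, C2, C7, C9, C8 and O5.

The step drawn here, read from left to right, is a retro-hetero-Diels-Alder loss of sulfur dioxide from a sultine to a diene.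

Two bonds break, C2-S1 and C8-O5, and each of them is a ring bond, so the ring opens at two places and S1 and O5 leave the carbon chain as one unit. That unit keeps the oxygen that S1 already carried. O5-S1 rises to a double bond, and S1, now free of carbon, bears two doubly bonded oxygens and is no longer a stereocentre. On the carbon side, C2-C7 rises to a double bond, C9-C8 rises to a double bond, and C7-C9 drops to a single bond. C2 and C8 are now terminal methylene groups, C9 bears its one hydrogen, and C7 still holds the para-bromophenyl group, whose ring and bromine appear in no bond that changes. At the saddle point the reacting atoms form a ring of six atoms, and the shape is endo.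

On geometries from B3LYP-D3(BJ)/def2-SVP throughout: electronic energies in the gas phase, with barriers from the reactant at its lowest located minimum. Between B3LYP-D3(BJ)/def2-SVP and ωB97M-V/def2-TZVP this step's barrier moves by +4.3 kcal/mol: from 18.8 kcal/mol to 23.1 kcal/mol. The 82 steps of its class computed alike show +5.3 kcal/mol in the median for that change, eight of ten between +3.5 kcal/mol and +8.0 kcal/mol: this step lies inside that span. A next step of this class computed alike: its barrier at B3LYP-D3(BJ)/def2-SVP plus the class's median, give or take 2.7 kcal/mol, is what to expect at ωB97M-V/def2-TZVP: it held in eight of ten or more of these steps. For this step the sum is 24.1 kcal/mol and the barrier at ωB97M-V/def2-TZVP 23.1 kcal/mol: 1.0 kcal/mol apart, within the allowance; without the median added the miss is 4.3 kcal/mol; this step is one of the 82 steps counted.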